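`C1CC[S:2]CC1.C=C[CH2:1][F:8]`

Start with what you can read off the drawing. On one side stands a sulfide, and its sulfur, S2, sits between two methylene groups. On the other side, C1 is a methylene carbon that carries F8 and stands next to a carbon-carbon double bond. The sulfide itself is a saturated ring of six atoms. Here is the reaction as drawn: `C1CC[S:2]CC1.C=C[CH2:1][F:8]>>C=C[CH2:1][S+:2]1CCCCC1.[F-:8]`.

As drawn, from left to right, this step is a bimolecular alkylation of a sulfide by an alkyl halide to a sulfonium salt.

What has to change? S2-C1 forms and C1-F8 breaks, while the ring and the double bond stay as drawn. On the right, S2 carries a positive charge and F8 stands alone as an anion.

So what would you expect from the structures alone? The forecaster reasoned that fluoride would be a very poor leaving group. It reasoned that the carbon-fluorine bond would be short and strong. The forecaster expected the allyl group to help by spreading positive character at C1 into the double bond. It expected the soft, polarizable sulfur to help as well. The forecaster judged that the cost of breaking the carbon-fluorine bond would still weigh heaviest in the barrier. The forecaster judged the height of the barrier by weighing the poor leaving group against these two helps. The forecaster expected S2-C1 to run ahead of C1-F8 because fluoride would leave reluctantly. It expected a late transition state for the same reason. One saddle with no intermediate was expected, so the path should run in one stage.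

Now to the calculation. Barriers are counted from the complex of the two partners; unless something else is named they are given in electronic energy, in a conductor-like polarizable continuum model of acetonitrile, at B3LYP-D3(BJ)/ma-def2-SVP (with p functions on hydrogen); the geometries were optimised in that medium too. One more convention: by bond order is meant the Wiberg bond order in the IAO basis.

Where does the transition state lie? The transition state comes at 57% of the stretch of the path in which the bonds change. Keep your eye on S2-C1 and C1-F8 here: at 57% of the stretch of the path in which the bonds change the electronic energy at B3LYP-D3(BJ)/ma-def2-SVP (with p functions on hydrogen) in a conductor-like polarizable continuum model of acetonitrile is 24.5 kcal/mol above the complex of the two partners, with S2-C1 at 2.40 Å (bond order 0.45), C1-F8 at 2.11 Å (0.23).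

How high is the climb? The calculation gives a barrier of 34.7 kcal/mol in electronic energy above the complex of the two partners at ωB97M-V/def2-TZVP//B3LYP-D3(BJ)/ma-def2-SVP (with p functions on hydrogen) in a conductor-like polarizable continuum model of acetonitrile. On the path itself, the climb comes out as a barrier of 24.5 kcal/mol in electronic energy above the complex of the two partners at B3LYP-D3(BJ)/ma-def2-SVP (with p functions on hydrogen) in a conductor-like polarizable continuum model of acetonitrile. The blind forecast of 25.0 kcal/mol for the barrier in electronic energy above the complex of the two partners at B3LYP-D3(BJ)/ma-def2-SVP (with p functions on hydrogen) in a conductor-like polarizable continuum model of acetonitrile was 0.5 kcal/mol too high, which counts as a hit.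

Do the two bonds change together or one after the other? The blind forecast that S2-C1 would change before C1-F8 along the path does not hold: along the path S2-C1 lags behind C1-F8. C1-F8 is half changed at 37% of the stretch of the path in which the bonds change, while S2-C1 is half changed at 58% of that stretch. At the transition state, S2-C1 is less advanced than C1-F8.

On the position of the saddle point, the blind forecast that the transition state would be late holds: the two forming and breaking bonds have made 61% of their change in bond order at the transition state, on average: by that measure (under 40% early, over 60% late) it is late; where it lies on the way, in per cent of the stretch, is another measure.

Now take S2-C1 and C1-F8 once more: at 99% of the stretch of the path in which the bonds change the electronic energy at B3LYP-D3(BJ)/ma-def2-SVP (with p functions on hydrogen) in a conductor-like polarizable continuum model of acetonitrile is 16.4 kcal/mol above the complex of the two partners, with S2-C1 at 1.98 Å (bond order 0.84), C1-F8 at 2.55 Å (0.04). The point at 99% of that stretch is not the path's end: its energy stands 9.3 kcal/mol above the minimum at the product end of the path. For the step as a whole, the calculation has a 7.1 kcal/mol reaction energy in electronic energy between the minima at the two ends of the path at B3LYP-D3(BJ)/ma-def2-SVP (with p functions on hydrogen) in a conductor-like polarizable continuum model of acetonitrile.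

What shape does the whole path take? The blind forecast that the path would run in one stage holds: the path runs in one stage.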